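The forecaster's first thought on seeing `N[NH:9]CC[CH:8]=O` next to `N[N:9]1CC[C:8]1=O` and `[H][H]` was that the closure should be costly. Let us put the atoms on the board. N9 carries H9 and the terminal amino group. A chain of two methylene groups joins N9 to the aldehyde carbon C8, and C8 carries H8. In the product N9 and C8 are bonded, so a ring of four atoms has closed, and H9 and H8 have left as a hydrogen molecule. The changes as drawn: N9-C8 forms, H9-H8 forms, C8-H8 breaks, N9-H9 breaks.

The forecaster reasoned that pushing a hydrogen molecule out from two different heavy atoms would be expensive in itself. It thought that the new bond between the two hydrogens should be largely made before the two old bonds to hydrogen let go. It also expected the closing of so small a ring to add to the cost. The forecaster judged that the carbonyl group and the amino group on N9 would help somewhat, but that neither could offset that cost. From there it expected a very high barrier. It pictured the hydrogen molecule as almost complete at the saddle point, and it expected the bond between nitrogen and carbon to be still stretched there. The forecaster concluded that the transition state would be late.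

Now we turn to the geometry, one bond after the other. We begin with the two hydrogens, and the optimised saddle point has H9-H8 at 1.09 Å at the transition state, against H9-H8 at 0.76 Å at the product end of the path. The blind forecast of 1.05 Å for H9-H8 at the transition state came out 0.04 Å too short, which counts as a hit. Next we look at the bond that closes the ring, where the same structure has N9-C8 at 1.63 Å, and the closed ring ends with N9-C8 at 1.38 Å at the product end of the path. For this distance, the blind forecast of 1.95 Å for N9-C8 at the transition state came out 0.32 Å too long. For completeness we write down the two bonds that open: we find C8-H8 at 1.66 Å and N9-H9 at 1.26 Å.

How high is the climb? A convention before we write any energy: what follows is electronic energy at ωB97M-V/def2-TZVP on geometries from B3LYP-D3(BJ)/def2-SVP in the gas phase wherever nothing else is named, with each barrier counted from the minimum at the reactant end of the path. The calculation gives a 76.6 kcal/mol barrier in electronic energy above the minimum at the reactant end of the path at ωB97M-V/def2-TZVP//B3LYP-D3(BJ)/def2-SVP in the gas phase. On the height, the blind forecast of 75.0 kcal/mol for the barrier in electronic energy above the minimum at the reactant end of the path at ωB97M-V/def2-TZVP//B3LYP-D3(BJ)/def2-SVP in the gas phase came out 1.6 kcal/mol too low, which counts as a hit.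

What remains is where the saddle point stands between the two ends. For that we need bond orders, and charges are IAO charges and bond orders are Wiberg bond orders in the IAO basis, at B3LYP-D3(BJ)/def2-SVP. Bond by bond, H9-H8 has covered 34% of the way to its product bond order at the transition state, and N9-C8 has covered 60% of the way to its product bond order. The hydrogen molecule is thus further from complete than the forecaster pictured. For the two bonds to hydrogen that open, C8-H8 has covered 64% of the way to its product bond order, and N9-H9 has covered 52% of the way to its product bond order. By this measure H9-H8 lags behind both, so the guess that it would be largely made before they let go does not hold. On average the four forming and breaking bonds stand at 53% of their change in bond order. As to the position, the blind forecast that the transition state would be late does not hold: the transition state is central.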